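The forecaster thought first of the ring of four nitrogens and two carbons. The step as drawn is `CC(=O)c1ccc(-[c:8]2[n:3][n:11][cH:9][n:6][n:7]2)cc1.[CH:1]#[CH:4]>>CC(=O)c1ccc([C@:8]23[N:3]=[N:11][C@H:9]([N:6]=[N:7]2)[CH:4]=[CH:1]3)cc1`. The step drawn here, read from left to right, is a Diels-Alder reaction of an azine with an alkyne. Here partner A is `CC(=O)c1ccc(-[c:8]2[n:3][n:11][cH:9][n:6][n:7]2)cc1`, which bears N3, N6, N7, C8, C9 and N11, and partner B is `[CH:1]#[CH:4]`, which bears C1 and C4.

The drawing can be read atom by atom. The ring of partner A carries the acetylphenyl group on C8 and a hydrogen on C9. These two carbons stand opposite each other in the ring, with N3 and N11 along one side and N7 and N6 along the other. Partner B is just two carbons joined by a triple bond, each with one hydrogen. Two bonds form, C8-C1 and C9-C4. The two carbons of partner B then bridge the ring from C8 to C9. C1-C4 ends up as a double bond, N3-N11 and N7-N6 each rise to a double bond, and C8-N3, C8-N7, N6-C9 and N11-C9 each drop to a single bond.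

The forecaster reasoned that electrons should run from the alkyne into a low empty orbital of the ring. It reasoned that the acetylphenyl group should pull that orbital lower and trim the barrier. Partner B was expected to be sluggish, with a stiff linear shape that must bend. The forecaster weighed these two effects against each other to reach a figure for the barrier. The forecaster reasoned that a clearly exothermic step should have an early transition state. Both forming bonds should still be long at that point. The forecaster argued that the group on C8 should hold C8-C1 back and leave it longer than C9-C4.

Now to the calculation. What follows is electronic energy at ωB97M-V/def2-TZVP on geometries from B3LYP-D3(BJ)/def2-SVP in the gas phase, with each barrier counted from the separated molecules, wherever nothing else is named. The path runs in one stage, and the saddle point on it has a single imaginary frequency of 519i cm-1. The whole step comes with a -38.4 kcal/mol reaction energy in electronic energy between the separate, relaxed molecules of the two sides at ωB97M-V/def2-TZVP//B3LYP-D3(BJ)/def2-SVP in the gas phase.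

Getting the two partners into shape costs energy on both sides. The electronic distortion energy of partner B at B3LYP-D3(BJ)/def2-SVP in the gas phase, 9.2 kcal/mol, is smaller than that of partner A, 18.7 kcal/mol. The balance against the attraction between them is plain from the pieces of the climb: the 18.7 kcal/mol of electronic energy to distort partner A, the 9.2 kcal/mol of electronic energy to distort partner B and the electronic interaction energy of -13.9 kcal/mol between them add up to the barrier of 14.0 kcal/mol in electronic energy above the separated molecules at B3LYP-D3(BJ)/def2-SVP in the gas phase. The climb itself comes out as a 17.1 kcal/mol barrier in electronic energy above the separated molecules at ωB97M-V/def2-TZVP//B3LYP-D3(BJ)/def2-SVP in the gas phase. The blind forecast of 19.5 kcal/mol for the barrier in electronic energy above the separated molecules at ωB97M-V/def2-TZVP//B3LYP-D3(BJ)/def2-SVP in the gas phase was 2.4 kcal/mol too high.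

Next, the geometry of the saddle point. The optimised structure has C8-C1 at 2.23 Å at the transition state. The forecast of 2.30 Å for C8-C1 was 0.07 Å too long, which counts as a hit. The other new bond stands at C9-C4 at 2.08 Å. The forecast of 2.15 Å for C9-C4 was 0.07 Å too long, which counts as a hit. The finished bonds come to C8-C1 at 1.49 Å at the product end of the path and C9-C4 at 1.48 Å. In the motion across the saddle point, of the stretching of the two forming bonds in the imaginary mode, C8-C1 makes up 39%.

How far have the bonds come? By bond order is meant the Wiberg bond order in the IAO basis, by charge the IAO charge, at B3LYP-D3(BJ)/def2-SVP. The new bonds show a bond order of 0.29 for C8-C1 at the transition state and a bond order of 0.37 for C9-C4. The ring has a bond order of 1.61 for N7-N6 and a bond order of 1.61 for N3-N11. The alkyne part has a bond order of 2.54 for C1-C4. Charge has moved between the partners as well: partner A has taken up 0.09 e of charge at the transition state, and partner B has given up 0.09 e of charge at the transition state. Measured against the whole path, C8-C1 stands at 29% of its change in bond order at the transition state, and C9-C4 stands at 35% of its change in bond order. The two forming bonds have made 32% of their change in bond order on average, with a synchronicity of 0.89 at the transition state. The blind forecast that the transition state would be early holds: the transition state is early.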